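On seeing `C[C:4]1=[CH:8][CH2:3][CH2:7][CH2:5][NH:9]1` and its two products, the forecaster thought of a ring that comes apart in one motion, the reverse of a cycloaddition. The drawn structures say what has to happen. The starting material is a six-membered ring that holds one nitrogen, N9, and one double bond, between C4 and C8, with a methyl group on C4. The products are `[H]/[N:9]=[C:4](\C)[CH:8]=[CH2:3]` and ethylene, `[CH2:5]=[CH2:7]`. C7-C3 breaks and C5-N9 breaks, and that sets C5 and C7 free as the small alkene. In the piece that remains, C4-C8 drops to a single bond, while C4-N9 rises to a double bond and C8-C3 rises to a double bond.

The forecaster reasoned that the split trades two sigma bonds for two pi bonds, and it reasoned that opening this ring gives back almost nothing in return. The step was therefore expected to cost energy overall. Conjugation in the imine product and the methyl group on C4 were expected to repay only part of that cost. The barrier, in the forecaster's view, would lie above the reaction energy, in the range it thought typical for thermal splitting of rings with no activating group. Because the step should cost energy, the forecaster expected a transition state that looks like the products. Both breaking bonds should then be stretched a long way from their normal lengths. The forecaster judged the bond from carbon to nitrogen to be the weaker of the two, and it thought that nitrogen would take on imine character early. That bond was thus expected to be the longer one at the saddle point, with the carbon-carbon bond somewhat shorter.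

Now to the calculation, starting with geometry. The reacting atoms form a ring of six atoms at the transition state, which has a single imaginary frequency of 500i cm-1. The ring as it starts out has C7-C3 measuring 1.53 Å at the reactant end of the path and C5-N9 measuring 1.46 Å. At the saddle point the optimised structure has C7-C3 measuring 2.18 Å at the transition state. The forecast of 2.15 Å for C7-C3 is 0.03 Å shorter than the calculated value and counts as a hit. The other breaking bond appears there as C5-N9 measuring 2.17 Å. For this second distance, the forecast of 2.30 Å for C5-N9 is 0.13 Å longer than the calculated value and counts as a hit.

Lengths alone do not tell how much bonding is left, and the bond orders speak to that. A word on definitions: bond orders are Wiberg bond orders in the IAO basis and charges are IAO charges. The computed structure keeps a C7-C3 bond order of 0.38 at the transition state and a C5-N9 bond order of 0.35. The ethylene in the making shows a C7-C5 bond order of 1.54, and the future imine shows a C4-N9 bond order of 1.57. In terms of progress, C7-C3 has made 62% of its change in bond order, and C5-N9 has made 66% of its change in bond order. On average the two breaking bonds stand at 64% of their change in bond order. On where the saddle point sits along the path, the blind forecast that the transition state would be late holds: the transition state is late.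

What remains is the price of the step. For the energies, the level is B3LYP-D3(BJ)/def2-SVP in the gas phase and the energies are given in electronic energy, unless something else is named; a barrier is counted from the minimum at the reactant end of the path. From one end of the path to the other, the calculation finds a 40.5 kcal/mol reaction energy in electronic energy between the minima at the two ends of the path at B3LYP-D3(BJ)/def2-SVP in the gas phase. The climb to the saddle point is a barrier in electronic energy above the minimum at the reactant end of the path at B3LYP-D3(BJ)/def2-SVP in the gas phase that comes to 59.0 kcal/mol. The blind forecast of 62.0 kcal/mol for the barrier in electronic energy above the minimum at the reactant end of the path at B3LYP-D3(BJ)/def2-SVP in the gas phase lies 3.0 kcal/mol over the calculated value.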